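`CS[CH:8]=[C:2]=O.C1CO[CH:5]=[CH:1]C1`

On seeing the structures, the forecaster thought of a cycloaddition that should close a four-membered ring onto the six-membered ring that holds the oxygen. The drawing shows what has to happen: C2-C1 forms and C8-C5 forms, and no bond is lost. To fix the names, partner A is `CS[CH:8]=[C:2]=O`, which bears C2 and C8, and partner B is `[CH:1]1=[CH:5]OCCC1`, which bears C1 and C5.

The forecaster reasoned that C2 would be the carbon that accepts electrons. It reasoned that C1 would be the attacking carbon, because the positive charge would then build up on C5 next to the ring oxygen. From this the forecaster expected C2-C1 to be the more developed of the two new bonds at the transition state, and it expected C8-C5 to be still long there. The methylthio group on C8 was thought to make its molecule somewhat less ready to accept electrons, which should push the barrier up a little. The forecaster also expected a cost for bringing two separate molecules together in the gas phase. With one bond partly made and the other hardly started, the forecaster judged that the transition state would be central.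

Now to the geometry of the saddle point. The optimised structure has C2-C1 measuring 1.82 Å at the transition state. On that distance, the forecast of 1.85 Å for C2-C1 was 0.03 Å too long, which counts as a hit. The other contact is the one between the carbon that bears the methylthio group and the carbon beside the ring oxygen, and the calculation finds C8-C5 measuring 2.87 Å. The forecast of 2.60 Å for C8-C5 was 0.27 Å too short. For scale, the finished ring shows C2-C1 measuring 1.53 Å at the product end of the path and C8-C5 measuring 1.56 Å.

How far has each bond come in terms of electrons shared? A word on terms: by bond order is meant the Wiberg bond order in the IAO basis, by charge the IAO charge, at B3LYP-D3(BJ)/def2-SVP. By that count C2-C1 has made 58% of its change in bond order at the transition state, while C8-C5 has made 11% of its change in bond order. Over both, on average the two forming bonds stand at 35% of their change in bond order. Electrons have also moved from one molecule to the other, since partner A has taken up 0.35 e of charge at the transition state. Regarding the place of the saddle point along the way, the blind forecast that the transition state would be central does not hold: the saddle point is early.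

What remains is the height of the climb. The convention for the energies comes in here: what follows is free energy (harmonic, 1 atm) at M06-2X/def2-TZVP on geometries from B3LYP-D3(BJ)/def2-SVP in the gas phase wherever nothing else is named, with each barrier counted from the separated molecules. Splitting up the electronic energy tells what the climb is made of: the 25.6 kcal/mol of electronic energy to distort partner A, the 10.0 kcal/mol of electronic energy to distort partner B and the electronic interaction energy of -24.0 kcal/mol between them add up to the barrier of 11.6 kcal/mol in electronic energy above the separated molecules at B3LYP-D3(BJ)/def2-SVP in the gas phase. The ring closure itself comes with a reaction energy of -4.5 kcal/mol in free energy (harmonic, 1 atm) between the separate, relaxed molecules of the two sides at M06-2X/def2-TZVP//B3LYP-D3(BJ)/def2-SVP in the gas phase. For the climb in free energy the computed result is a barrier of 32.7 kcal/mol in free energy (harmonic, 1 atm) above the separated molecules at M06-2X/def2-TZVP//B3LYP-D3(BJ)/def2-SVP in the gas phase. Set against this figure, the blind forecast of 24.0 kcal/mol for the barrier in free energy (harmonic, 1 atm) above the separated molecules at M06-2X/def2-TZVP//B3LYP-D3(BJ)/def2-SVP in the gas phase was 8.7 kcal/mol too low.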